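In `Fc1cc(F)cc([C:8]2=[CH:2][CH2:1][C:6](=[O:4])[CH2:7]2)c1>>[O+:4]#[C-:6].Fc1cc(F)cc([C:8]([CH:2]=[CH2:1])=[CH2:7])c1` the bonds to be broken are C1-C6 and C7-C6, and the drawn product holds no bond between two atoms that were unbonded in the reactant. As drawn, from left to right, this step is a cheletropic loss of carbon monoxide from a cyclic ketone to a diene. The reactant `[O:4]=[C:6]1[CH2:1][CH:2]=[C:8](c2cc(F)cc(F)c2)[CH2:7]1` is a five-membered cyclic ketone with one carbon-carbon double bond in its ring. The carbonyl carbon C6 carries the oxygen O4 and stands between two methylene carbons, C1 and C7. Along one side of the ring, C1 is bonded to C2, which carries one hydrogen and is joined by the double bond to C8. C8 bears the aryl substituent and is bonded to C7, and this closes the ring. The substituent is a phenyl ring with two fluorine atoms, each meta to the point of attachment and meta to the other. The ring ketone is therefore unsymmetrical: C7 is attached to the substituted alkene carbon, and C1 to the alkene carbon that carries hydrogen. Neither the aryl group nor any carbon-fluorine bond is among the bonds that change, and every hydrogen stays on its carbon. Once C1-C6 and C7-C6 are broken, C6 and O4 form the separate molecule carbon monoxide, `[C-:6]#[O+:4]`, in which C6-O4 is a triple bond, with a formal negative charge on C6 and a formal positive charge on O4. In the open-chain diene `[CH2:1]=[CH:2][C:8](=[CH2:7])c1cc(F)cc(F)c1`, C1-C2 rises to a double bond, C8-C7 rises to a double bond, and C2-C8 drops to a single bond. C1 and C7 are now terminal methylene carbons, and the aryl group remains on C8. B3LYP-D3(BJ)/def2-SVP, gas phase, for energies, geometries and harmonic frequencies alike; in this class one molecule passes through the saddle point, and both barriers count from the reactant at its lowest located minimum. The energy that vibrations keep at absolute zero, the zero-point energy, differs between starting point and saddle point: that difference is added. This reaction's barrier: 54.4 kcal/mol in electronic energy, 52.0 kcal/mol with zero-point energy; the correction is -2.4 kcal/mol. 383 reactions counted for the class: a median correction of -2.5 kcal/mol, four in five between -2.8 kcal/mol and -2.3 kcal/mol. Taking 2.5 kcal/mol off the electronic barrier of each of these reactions gave the one with zero-point energy to within 0.3 kcal/mol in at least four cases in five: the margin to keep. Here: 54.4 kcal/mol less 2.5 kcal/mol leaves 51.9 kcal/mol, against 52.0 kcal/mol computed: 0.1 kcal/mol apart, inside the margin.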